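`Br[C:2]([CH:1]=[CH2:9])=[CH2:8].CO/[CH:5]=[CH:7]/[N+](=O)[O-]`

Let us draw the ring in which the bonds change: C9, C1, C2, C8 from one molecule, then C7 and C5 from the other, six atoms at the saddle point, and the arrangement there is exo. The diene is `[CH2:9]=[CH:1][C:2](=[CH2:8])Br`, with bromine on C2 and the methylene ends C9 and C8. Its partner is `CO/[CH:5]=[CH:7]/[N+](=O)[O-]`, where C5 carries the methoxy group and C7 the nitro group. We write the whole step as `Br[C:2]([CH:1]=[CH2:9])=[CH2:8].CO/[CH:5]=[CH:7]/[N+](=O)[O-]>>CO[C@@H:5]1[CH2:9][CH:1]=[C:2](Br)[CH2:8][C@H:7]1[N+](=O)[O-]`.

Reading the drawing, C9-C5 forms and C8-C7 forms. C9-C1 drops to a single bond, C2-C8 drops to a single bond, and C5-C7 drops to a single bond. C1-C2 rises to a double bond. The product `CO[C@@H]1CC=C(Br)C[C@H]1[N+](=O)[O-]` is a cyclohexene with bromine on the ring double bond and the methoxy and nitro groups on neighbouring carbons.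

Before any energy goes on the board we fix our convention: what follows is electronic energy at B3LYP-D3(BJ)/def2-SVP in the gas phase wherever nothing else is named, with each barrier counted from the separated molecules. All stationary points were optimised at that level, and each other level enters as a single point on those structures.

How high is the barrier for this step, and what number do we get when we change the level? We take the geometry's own level, then the two levels that share its functional name, then the remaining one. Written across the board, with the saddle point and the minima on both sides kept as optimised at B3LYP-D3(BJ)/def2-SVP, the barrier in electronic energy above the separated molecules in the gas phase comes to 14.7 kcal/mol at B3LYP-D3(BJ)/def2-SVP, 25.2 kcal/mol at B3LYP/6-31G(d), 25.6 kcal/mol at B3LYP/def2-SVP and 23.0 kcal/mol at ωB97X-D/def2-TZVP.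

What does the step release? At the geometry's own level we find a -43.4 kcal/mol reaction energy in electronic energy between the separate, relaxed molecules of the two sides at B3LYP-D3(BJ)/def2-SVP in the gas phase. Next to it we write a -35.9 kcal/mol reaction energy in electronic energy between the separate, relaxed molecules of the two sides at B3LYP/6-31G(d)//B3LYP-D3(BJ)/def2-SVP in the gas phase. Then comes a -35.8 kcal/mol reaction energy in electronic energy between the separate, relaxed molecules of the two sides at B3LYP/def2-SVP//B3LYP-D3(BJ)/def2-SVP in the gas phase. The remaining entry is a -44.3 kcal/mol reaction energy in electronic energy between the separate, relaxed molecules of the two sides at ωB97X-D/def2-TZVP//B3LYP-D3(BJ)/def2-SVP in the gas phase.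

Now the shifts of the barrier against the geometry's own level, in the same order. Going from B3LYP-D3(BJ)/def2-SVP to B3LYP/6-31G(d)//B3LYP-D3(BJ)/def2-SVP, in electronic energy in the gas phase, raises the barrier, counted from the separated molecules, by 10.5 kcal/mol. For the same basis set with the correction taken out, at B3LYP-D3(BJ)/def2-SVP, in electronic energy, the D3(BJ) dispersion term lowers the barrier, counted from the separated molecules, by 10.9 kcal/mol. And for our remaining level, going from B3LYP-D3(BJ)/def2-SVP to ωB97X-D/def2-TZVP//B3LYP-D3(BJ)/def2-SVP, in electronic energy in the gas phase, raises the barrier, counted from the separated molecules, by 8.3 kcal/mol.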